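Which bonds change in the step `COc1ccccc1-[n:1]1[n:5][c:8](C)[o:9][c:4]1=O>>COc1ccccc1[N-:1][N+:5]#[C:8]C.O=[C:4]=[O:9]`, and what barrier belongs to it? N1 carries a phenyl ring with a methoxy group ortho to the point of attachment, C8 carries a methyl group, and C4 carries an exocyclic carbonyl oxygen. As drawn, from left to right, this step is a loss of carbon dioxide from a 1,3,4-oxadiazol-2(3H)-one to a nitrile imine.

The reactant `COc1ccccc1-[n:1]1[n:5][c:8](C)[o:9][c:4]1=O` has a five-membered ring made of N1, N5, C8, O9 and C4, and the phenyl ring stands on it as a substituent. N1 is bonded to N5, to C4 and to the phenyl ring, and it bears no hydrogen. N5 links N1 to C8, and a double bond joins N5 and C8. O9 links C8 to C4, so the carbonyl carbon C4 has N1 on one side and O9 on the other.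

Two ring bonds break: C8-O9 breaks and N1-C4 breaks. These two bonds share no atom, so the ring comes apart into two pieces: N1, N5 and C8 stay joined as a chain, and C4 leaves with O9 and its carbonyl oxygen. C4-O9 rises to a double bond, and C8-N5 rises to a triple bond. N5-N1 is drawn as a single bond on both sides.

The new chain in `C[C:8]#[N+:5][N-:1]c1ccccc1OC` has a triple bond from the methyl-bearing C8 to N5, a formal positive charge on N5 and a formal negative charge on N1. In `O=[C:4]=[O:9]`, C4 bears two double bonds, one to O9 and one to the former carbonyl oxygen. The methoxy group, the phenyl ring and the methyl group stay as drawn on both sides.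

Gas phase, electronic energies, barriers from the reactant at its lowest located minimum; the geometries come from B3LYP-D3(BJ)/def2-SVP. 56.8 kcal/mol at M06-2X/def2-TZVP, 58.0 kcal/mol at ωB97M-V/def2-TZVP: this step's barrier moves by +1.2 kcal/mol between the two. For that change the class's median is +0.8 kcal/mol over 83 steps computed alike; eight of ten lie between +0.5 kcal/mol and +1.4 kcal/mol; this step lies inside that span. In eight of ten or more of these steps the class's median, added to the barrier at M06-2X/def2-TZVP, gave the barrier at ωB97M-V/def2-TZVP to within 0.6 kcal/mol: on a next step of the class computed alike allow for that much. For this step the sum is 57.6 kcal/mol and the barrier at ωB97M-V/def2-TZVP 58.0 kcal/mol: 0.4 kcal/mol apart, within the allowance; without the median added the miss is 1.2 kcal/mol; this step is one of the 83 steps counted.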